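At the reactant end of the path no bond has started to change, and the two molecules stand as drawn: `CC(=O)[N-:8]/[N+:5](C)=[N:6]/C.CO[CH:3]=[CH2:2]>>CO[C@@H:3]1[N:8](C(C)=O)[N:5](C)[N:6](C)[CH2:2]1`. The step drawn here, read from left to right, is a 1,3-dipolar cycloaddition of an azimine to an alkene.

The azimine, `C/[N:6]=[N+:5](\C)[N-:8]C(C)=O`, is an open chain of three nitrogen atoms, labelled in the order N8, N5, N6 in `CC(=O)[N-:8]/[N+:5](C)=[N:6]/C`. N8 stands at one end of this chain; it carries an acetyl group, through whose carbonyl carbon it is attached, and a formal negative charge. N5 is the central atom, with a methyl group and a formal positive charge. N6 stands at the other end of the chain and carries a methyl group of its own. As drawn, N5 is joined to N8 by a single bond and to N6 by a double bond.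

The alkene, `[CH2:2]=[CH:3]OC`, has its double bond between C3 and C2, labelled in `CO[CH:3]=[CH2:2]`. C3 bears a methoxy group, attached through oxygen, and one hydrogen. C2 is a methylene end, with two hydrogens and no other group.

The labels pair the ends of the two molecules. N6-C2 is a new bond, joining the methyl-bearing end of the nitrogen chain to the methylene end of the alkene. N8-C3 is a new bond, joining the acetyl-bearing end of the chain to the carbon that bears the methoxy group. Two bonds form, and none breaks. N6-N5 drops to a single bond, and C2-C3 drops to a single bond. N5-N8 is drawn as a single bond on both sides of the reaction.

The product, `CO[C@H:3]1[CH2:2][N:6](C)[N:5](C)[N:8]1C(C)=O`, is a saturated ring of five atoms, which runs C3, N8, N5, N6, C2 and back to C3 in `CO[C@@H:3]1[N:8](C(C)=O)[N:5](C)[N:6](C)[CH2:2]1`. Each group stays on the atom that carried it: the methoxy group on C3, the acetyl group on N8, and a methyl group on each of N5 and N6. The formal charges of the azimine are absent from this drawn structure.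

The path joins these two ends through a saddle point, at which the reacting atoms form a ring of five atoms, in the endo form.

Counted from the complex of the two partners, the energies are electronic, at B3LYP-D3(BJ)/def2-SVP in the gas phase; how far a bond has come is measured by the share made of its change in Wiberg bond order from end to end of the path. The barrier comes to 11.1 kcal/mol, the reaction energy to -36.0 kcal/mol. The saddle point has N6-C2 at 2.12 Å (bond order 0.40) and N8-C3 at 2.23 Å (bond order 0.28). At the saddle point the two forming bonds have come 35% of their way on the mean; its class, 45 steps computed alike, has a median of 39%, with eight of ten from 35% to 41%: this step lies at the lower edge of that span. Halved at the median of their reaction energies, -26.9 kcal/mol, these steps show a median of 38% at the saddle points of the more downhill half and of 40% in the other half: in this class the bonds have come less far at the saddle points of the more downhill steps; this step is of the more downhill half. Three classes computed alike, in the order of their median reaction energies, each with that median and with the median of how far the bonds have come at its saddle points: 67 steps of the kind a diimide reduction of an alkyne: -89.5 kcal/mol, 15%; this step's own class, 45 steps: -26.9 kcal/mol, 39%; 54 steps of the kind an ester pyrolysis (syn elimination of an acid from a carboxylic or carbonic ester): +9.6 kcal/mol, 53%.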